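`CCC(=O)c1ccc(-[c:2]2[n:9][s:5][c:1](=O)[o:6]2)cc1`

The exam question: describe the step drawn below, starting from the structures, and follow it along its path from the reactant end to the product end.

The reacting atoms all stand in one ring. C2 is bonded to N9 and O6 and carries a phenyl ring; the para position of that phenyl ring bears a propanoyl group, a ketone with an ethyl chain on its carbonyl carbon. C1 sits between O6 and S5 and carries a carbonyl oxygen of its own. S5 is also bonded to N9. The ring as drawn has five members: two carbons, a nitrogen, a sulfur and an oxygen.

The reaction as drawn is `CCC(=O)c1ccc(-[c:2]2[n:9][s:5][c:1](=O)[o:6]2)cc1>>CCC(=O)c1ccc([C:2]#[N+:9][S-:5])cc1.O=[C:1]=[O:6]`. The step drawn here, read from left to right, is a loss of carbon dioxide from a 1,3,4-oxathiazol-2-one to a nitrile sulfide.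

Comparing the two sides, C2-O6 breaks and S5-C1 breaks. O6 stays on C1, which also keeps its carbonyl oxygen, and these three atoms make up the carbon dioxide on the right, where C1-O6 rises to a double bond. The aryl group stays on C2, and N9 stays bonded to C2 and to S5. On the right, C2-N9 is drawn as a triple bond, N9 bears a formal positive charge and S5 a formal negative charge. The propanoyl group is drawn alike on both sides.

For the path itself, the level is B3LYP-D3(BJ)/def2-SVP in the gas phase and the energies are given in electronic energy, unless something else is named; a barrier is counted from the minimum at the reactant end of the path. By bond order is meant the Wiberg bond order in the IAO basis, by charge the IAO charge.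

The two bonds to look at are C2-O6, at the ring oxygen O6, and S5-C1, at the sulfur S5. In the calculation, 2% into the stretch of the path in which the bonds change, the electronic energy at B3LYP-D3(BJ)/def2-SVP in the gas phase stands at 5.9 kcal/mol above the minimum at the reactant end of the path; C2-O6 is 1.45 Å long (bond order 0.96), S5-C1 is 1.86 Å long (0.97).

Where does the transition state lie? The transition state comes at 49% of the stretch of the path in which the bonds change. Judged by how far the bond changes have come, the transition state is late. The path runs in one stage.

How high does the transition state stand? The climb comes out as a 34.3 kcal/mol barrier in electronic energy above the minimum at the reactant end of the path at B3LYP-D3(BJ)/def2-SVP in the gas phase. Beside it stands a 42.4 kcal/mol barrier in electronic energy above the minimum at the reactant end of the path at ωB97M-V/def2-TZVP//B3LYP-D3(BJ)/def2-SVP in the gas phase.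

Back at the atoms O6 and S5, the bonds C2-O6 and S5-C1 are again the ones to look at: 75% into the stretch of the path in which the bonds change, the electronic energy at B3LYP-D3(BJ)/def2-SVP in the gas phase stands at 28.1 kcal/mol above the minimum at the reactant end of the path; C2-O6 is 2.28 Å long (bond order 0.07), S5-C1 is 2.48 Å long (0.24). At 75% of that stretch the path is not yet at its end: the energy there lies 19.7 kcal/mol above the minimum at the product end of the path. The calculation gives a reaction energy of 8.4 kcal/mol in electronic energy between the minima at the two ends of the path at B3LYP-D3(BJ)/def2-SVP in the gas phase. With the geometries unchanged, a better level, ωB97M-V/def2-TZVP, gives this step a reaction energy of +17.7 kcal/mol.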